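What has to change for `CC(C)C[C:2]1=[CH:4][CH2:6][S:7](=O)(=O)[C@H:8]1C>>CC(C)C/[C:2]([CH:4]=[CH2:6])=[CH:8]/C.O=[S:7]=O` to happen, and how high is the barrier?

Start with the bonds. Two bonds break, C6-S7 and C8-S7, and both of them are bonds to the same sulfur atom. No bond forms between atoms that were unbonded in the reactant. The other three changes are changes of order within the carbon framework. C6-C4 rises to a double bond. C2-C8 rises to a double bond. C4-C2 drops to a single bond.

Now read the reactant atom by atom. It is a five-membered ring of four carbons and one sulfur, running C2, C4, C6, S7, C8 and back to C2. Its one carbon-carbon double bond lies between C2 and C4. S7 carries two oxygens, each drawn with a double bond, and it keeps both of them: it leaves as the small molecule on the right of the arrow, sulfur dioxide. C2 carries the isobutyl group, and C8 carries a methyl group and one hydrogen.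

Next, follow the two carbons attached to sulfur. C6 and C8 each have a bond to S7 in the reactant and none in the product. Each of them ends up with a double bond to its carbon neighbour, C6 to C4 and C8 to C2. The four carbons C6, C4, C2 and C8 are thus an open chain with a double bond at each end, which is a diene with a methylene end at C6.

The substituents stay where they are, with the isobutyl group on C2 and the methyl group on C8. The hydrogens stay too: C4 has one, C6 has two and C8 has one on both sides of the arrow. C8 is a stereocentre as drawn, and in the product it is a carbon of a double bond drawn with a defined configuration.

No structure was relaxed in a solvent: each number there rests on single points at the gas-phase geometries and is set against the gas phase; energies are electronic, at B3LYP-D3(BJ)/def2-SVP, the barrier counted from the minimum at the reactant end of the path; 0.5 kcal/mol or less counts as about the same.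

The calculation gives this step a barrier of 22.7 kcal/mol in the gas phase.

In the conductor-like model acetonitrile raises the barrier by 1.2 kcal/mol and toluene raises it by 0.7 kcal/mol.

In SMD acetonitrile raises the barrier by 1.3 kcal/mol and toluene raises it by 0.7 kcal/mol.

Which of the two continuum models is used, the conductor-like one or SMD, moves the barrier by no more than 0.5 kcal/mol for either solvent.

Charges are IAO charges.

The labelled atoms are the five ring atoms as drawn, C2, C4, C6, S7 and C8, and the bonds that change at them are C6-S7, C8-S7, C6-C4, C2-C8 and C4-C2.

At the transition state the labelled atoms bear 0.63 e less charge, signs aside, than at the reactant end of the path.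

Take 100 steps computed alike whose labelled atoms bear over 0.10 e less charge, signs aside, at the transition state: acetonitrile in the conductor-like model lowers the barrier in 31 of them, leaves it about the same in 35 and raises it in 34; this step is among the 34 with the higher barrier; in SMD acetonitrile raises this step's barrier. B3LYP-D3(BJ)/def2-SVP puts this step's gas-phase barrier too low: on the same geometries ωB97M-V/def2-TZVP gives 37.3 kcal/mol.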